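How does the azide chain on this ring turn into a second ring, and how high is the way over?

That can be read forward from the structures, so begin at the reactant end of the path, with every bond as drawn: `COc1cc[c:2]([N:1]=[N+:8]=[N-:5])[n:3]n1>>COc1cc[c:2]2[n:1][n:8][n:5][n:3]2n1`. The step drawn here, read from left to right, is an azide-tetrazole ring closure.

Take the left side of the arrow. The reactant has a six-membered ring with two neighbouring nitrogen atoms. Walk around it from C2: you pass N3, then the other ring nitrogen, then the carbon that bears the methoxy group, then two further carbons, and you are back at C2. C2 also carries a chain of three nitrogens. N1 is bonded to C2, N8 stands in the middle with a formal positive charge, and N5 sits at the tip with a formal negative charge. N3 and N5 are unbonded on this side.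

Now take the right side. The product has a five-membered ring fused to the six-membered one. That new ring runs through C2, N1, N8, N5 and N3, and C2 and N3 belong to both rings. The bond drawn as forming is N3-N5, so the tip of the chain closes onto the ring nitrogen. The methoxy group stands as drawn on both sides.

With the structures in hand, we can follow the path. For everything below, energies are given in electronic energy at B3LYP-D3(BJ)/def2-SVP in the gas phase, unless something else is named, and a barrier is counted from the minimum at the reactant end of the path. Likewise, charges are IAO charges and bond orders are Wiberg bond orders in the IAO basis. The path has a single stage.

Where does the transition state lie? The transition state comes at 36% of the stretch of the path in which the bonds change. How far has the bond change come at that saddle point? Judged by how far the bond change has come at the transition state, 28% (under 40% early, over 60% late), the transition state is early; the per cent of the stretch says where it lies on the way, which is another measure.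

The atoms to look at there are N3 and N5, the pair that ends up bonded. 36% into the stretch of the path in which the bonds change, the electronic energy at B3LYP-D3(BJ)/def2-SVP in the gas phase stands at 18.5 kcal/mol above the minimum at the reactant end of the path; N3-N5 is 2.08 Å long (bond order 0.37).

How high is the climb to that point? It comes out as an 18.5 kcal/mol barrier in electronic energy above the minimum at the reactant end of the path at B3LYP-D3(BJ)/def2-SVP in the gas phase. Beside it stands an 18.8 kcal/mol barrier in electronic energy above the minimum at the reactant end of the path at ωB97M-V/def2-TZVP//B3LYP-D3(BJ)/def2-SVP in the gas phase.

At what point along the way has the new bond made half of its change? N3-N5 reaches half of its change at 59% of the stretch of the path in which the bonds change.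

Stay with the same pair of atoms, N3 and N5, for one more look along the path. 96% into the stretch of the path in which the bonds change, the electronic energy at B3LYP-D3(BJ)/def2-SVP in the gas phase stands at 0.4 kcal/mol below the minimum at the reactant end of the path; N3-N5 is 1.44 Å long (bond order 1.11).

The point at 96% of that stretch is not the path's end: its energy stands 5.7 kcal/mol above the minimum at the product end of the path. The calculation gives a -6.1 kcal/mol reaction energy in electronic energy between the minima at the two ends of the path at B3LYP-D3(BJ)/def2-SVP in the gas phase.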